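The 2-fluorophenyl member: `C/[C:5](=[CH:9]/[C:6](C(F)(F)F)=[O:1])[O:8][C:4](=O)c1ccccc1F>>C[C:5](/[CH:9]=[C:6](/C(F)(F)F)[O:1][C:4](=O)c1ccccc1F)=[O:8]`

The tert-butyl member: `CC(C)(C)[C:4](=O)[O:8]/[C:5](C)=[CH:9]\[C:6](C(F)(F)F)=[O:1]>>CC(C)(C)[C:4](=O)[O:1]/[C:6](C(F)(F)F)=[CH:9]\[C:5](C)=[O:8]`

The two reactions drawn here belong to one class: read from left to right, each is a 1,5-shift of an acyl group between the two oxygens of an enol ester of a 1,3-dicarbonyl compound.

The single change between the two structures is the group on C4: a 2-fluorophenyl ring in the 2-fluorophenyl member, a tert-butyl group in the tert-butyl member. The rest of the two molecules is identical. In the ring, the fluorine stands on the carbon next to the one bound to C4; the tert-butyl group reaches C4 through a carbon carrying three methyl groups. Each reactant is an enol ester. C5 carries a methyl group and the ester oxygen O8, and it is double-bonded to C9, a carbon with one hydrogen. C9 is joined to C6, which carries a trifluoromethyl group and the ketone oxygen O1. C4 is the ester carbonyl carbon, bound to O8, its own carbonyl oxygen and the varied group.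

In both reactions the acyl group passes from O8 to O1: O1-C4 forms and O8-C4 breaks. C5-O8 rises to a double bond, C6-C9 rises to a double bond, C9-C5 drops to a single bond and O1-C6 drops to a single bond. The varied group therefore sits directly on C4, the atom that gains one bond and loses another. Each product is again an enol ester, now with the acyl group on O1 at the carbon bearing the trifluoromethyl group, and with C5 and O8 forming a methyl ketone.

Gaps of 1.0 kcal/mol or less are left uncalled; no structure is optimised anew for the other kind of energy: geometries and harmonic frequencies are those of B3LYP-D3(BJ)/def2-SVP; the two barriers have the same kind of zero: the reactant at its lowest located minimum; the level and the medium stay the same throughout: B3LYP-D3(BJ)/def2-SVP, in the gas phase; a free energy here means 298.15 K and an ideal gas at 1 atm for every molecule.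

The barriers in electronic energy are 13.8 kcal/mol for the 2-fluorophenyl member and 12.2 kcal/mol for the tert-butyl member: the tert-butyl member has the lower barrier, by 1.6 kcal/mol.

In free energy the barrier is 14.0 kcal/mol for the 2-fluorophenyl member and 13.1 kcal/mol for the tert-butyl member, a gap of 0.9 kcal/mol: too close to call.

Going from electronic energy to free energy, the barrier of the 2-fluorophenyl member moves by +0.2 kcal/mol, that of the tert-butyl member by +0.9 kcal/mol; with its sign, as the tert-butyl member's barrier less the 2-fluorophenyl member's, the gap reads -1.6 kcal/mol and then -0.9 kcal/mol: a move of 0.7 kcal/mol.

Among 311 counted pairs that 235 reactions of the class form, the sizes of the moves have these medians: 0.6 kcal/mol for a barrier, 0.4 kcal/mol for a gap; for eight of ten gaps the move is 0.7 kcal/mol or less; among the 175 pairs with a called gap in electronic energy the order is the same in free energy for 148, the other way round for none and too close to call for 27; the count takes in this pair too.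

Where a further pair of the class comes in, take the gap in electronic energy as the estimate of the gap in free energy, usually to within 0.7 kcal/mol; the barriers themselves move somewhat further: 0.6 kcal/mol in the median against 0.4 kcal/mol, less than twice as far; these numbers are on the change of the kind of energy alone, not on how true the harmonic treatment is.

Worked on this pair: a move of 0.7 kcal/mol, within the allowance of 0.7 kcal/mol; the tert-butyl member has the lower barrier in electronic energy; in free energy the two are too close to call.

How often such an estimate holds was counted on some computed cases of the class; for further cases it may hold less often.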